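`CC/[CH:4]=[CH:1]/C(=[OH+])[C:5](C(F)(F)F)=[CH2:3]`

An ethyl group sits on C4 and a trifluoromethyl group on C5 in the reaction as drawn: `CC/[CH:4]=[CH:1]/C(=[OH+])[C:5](C(F)(F)F)=[CH2:3]>>CC[C@@H:4]1[CH2:3][C+:5](C(F)(F)F)C(O)=[CH:1]1`. As drawn, from left to right, this step is a Nazarov cyclisation.

The reactant is a ketone protonated on oxygen, a cation with its formal positive charge on that oxygen. The carbon that carries the oxygen has two arms. One arm runs through C1 to C4: C1 bears one hydrogen, C4 bears one hydrogen and the ethyl group, and the double bond between them is drawn trans. The other arm starts at C5, which is bonded directly to the oxygen-bearing carbon. C5 carries the trifluoromethyl group and a double bond out to C3, a bare methylene end. C3 and C4 are the outer ends of the two arms, and the chain from one to the other runs over five carbons, counting both ends. These two ends share no bond in the reactant.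

In this step C3-C4 forms and joins the ends. C3-C5 drops to a single bond, and C1-C4 drops to a single bond as well. The product is a cation with a new five-membered carbon ring, made up of C1, C3, C4, C5 and the oxygen-bearing carbon. C4 is now a stereocentre, with its ethyl group and one hydrogen. C3 is a ring methylene. C5 holds the formal positive charge beside its trifluoromethyl group. The oxygen is now a neutral hydroxyl group, on a ring carbon that has a double bond to C1.

Counted from the reactant at its lowest located minimum: electronic energies, gas phase, geometries from B3LYP-D3(BJ)/def2-SVP throughout. This step's barrier is 23.2 kcal/mol at B3LYP-D3(BJ)/def2-SVP and 23.0 kcal/mol at B3LYP-D3(BJ)/def2-TZVP: it moves by -0.2 kcal/mol. For that change the class's median is -0.4 kcal/mol over 130 steps computed alike; eight of ten lie between -1.5 kcal/mol and +0.2 kcal/mol; this step lies inside that span. The class's median move, -0.4 kcal/mol, is small: what counts on a next step of this class computed alike is the allowance: the barrier at B3LYP-D3(BJ)/def2-SVP with the median added came within 1.1 kcal/mol of the barrier at B3LYP-D3(BJ)/def2-TZVP in eight of ten or more of these steps. For this step the sum is 22.8 kcal/mol and the barrier at B3LYP-D3(BJ)/def2-TZVP 23.0 kcal/mol: 0.2 kcal/mol apart, within the allowance; taken as it is, the barrier at B3LYP-D3(BJ)/def2-SVP misses that at B3LYP-D3(BJ)/def2-TZVP by 0.2 kcal/mol; this step is itself among the 130 steps counted.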